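`C=[C:10]=[N:7]C.C[NH:3]C>>[CH2-]/[C:10](=[N:7]\C)[NH+:3](C)C` is the first reaction, and `O=[C:8]=[CH2:2].[OH:5]/[CH:4]=[CH:12]\[C:13]#[CH:6]>>O=[C:8]([CH:6]=[C:13]=[CH:12][CH:4]=[O:5])[CH3:2]` is the second reaction. Between the addition of dimethylamine to a ketenimine and the addition of an enol to ketene with transfer of a hydrogen, which has the higher barrier in electronic energy, and how wide is the gap between them once the free energy is reached?

The first reaction starts from `C=[C:10]=[N:7]C`, a ketenimine. A terminal methylene group is doubly bonded to C10, C10 is doubly bonded to N7, and N7 carries a methyl group. C10 is the central atom of a cumulated pair of double bonds and has no hydrogen of its own. Its partner is `C[NH:3]C`, dimethylamine, in which N3 carries two methyl groups and one hydrogen.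

N3-C10 forms, and every bond of the two starting molecules is still there in the product. N3 keeps both methyl groups and its hydrogen, ends with four bonds and is drawn with a formal positive charge. The methylene carbon, drawn with a double bond to C10 at the start, is drawn with a single bond to it in `[CH2-]/[C:10](=[N:7]\C)[NH+:3](C)C` and bears the formal negative charge. C10 is still drawn doubly bonded to N7. What is there at the end and was absent at the start is a carbon with two nitrogen neighbours and a pair of opposite formal charges within one molecule.

The second reaction starts from `O=[C:8]=[CH2:2]`, ketene, in which the methylene carbon C2 is doubly bonded to C8 and C8 is doubly bonded to an oxygen. Here too the central carbon of a cumulated system is the atom that receives the new bond to the partner. The partner `[OH:5]/[CH:4]=[CH:12]\[C:13]#[CH:6]` is an enol joined to an alkyne. O5 bears H5 and is bonded to C4; C4 is doubly bonded to C12; C12 is singly bonded to C13; C13 is triply bonded to the terminal carbon C6, which carries one hydrogen.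

Two bonds form and one breaks. C8-C6 forms between the ketene's central carbon and the alkyne's end. C2-H5 forms, and O5-H5 breaks: the hydroxyl hydrogen goes from oxygen to the methylene carbon, which becomes a methyl group. Along the chain, C4-O5 rises to a double bond, C4-C12 drops to a single bond, C12-C13 rises to a double bond, and C2-C8 drops to a single bond. The triple bond between C13 and C6 is drawn as a double bond in the product. At the transition state the reacting atoms form a ring of eight atoms.

The product `O=[C:8]([CH:6]=[C:13]=[CH:12][CH:4]=[O:5])[CH3:2]` holds a methyl ketone at C8, an allene that runs over C6, C13 and C12, and an aldehyde at C4. The hydroxyl group, the alkyne and the ketene are gone.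

Read side by side, both reactions add a partner to the central carbon of a cumulated system, a ketenimine in one case and ketene in the other. Both start with two neutral molecules, and each product is one open chain. The atom that attacks is a nitrogen in the first reaction and a carbon in the second. The first product is drawn with two formal charges, the second with none. The hydrogen on the amine nitrogen stays where it is, while the hydrogen on the enol oxygen moves. For the hydrogens and the number of molecules, in the second reaction a hydrogen is among the atoms whose bonds form or break, in the first reaction none is; both start from two molecules and end as one.

The level is ωB97M-V/def2-TZVP on geometries from B3LYP-D3(BJ)/def2-SVP in the gas phase throughout; each barrier is counted from the separated molecules. A frequency calculation at B3LYP-D3(BJ)/def2-SVP gives the zero-point and thermal terms; the temperature is 298.15 K.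

For the first reaction, in kcal/mol: 14.5 in electronic energy, 16.6 with zero-point energy, 15.8 as an enthalpy, 28.4 as a free energy (harmonic, 1 atm), 26.8 as a free energy (low modes after Grimme, 1 M). The barrier of the second reaction, kind by kind, in kcal/mol: 17.8 (electronic energy), 18.7 (with zero-point energy), 17.6 (enthalpy), 30.4 (free energy, harmonic, 1 atm), 28.7 (free energy, low modes after Grimme, 1 M).

At 298.15 K a move of the standard state from 1 atm to 1 M takes 1.9 kcal/mol (RT ln 24.46) off both free-energy barriers: two molecules become one saddle point in each reaction. The low modes' treatment after Grimme moves the first reaction's barrier by about +0.4 and the second's by about +0.1 kcal/mol in the last step, apart from the standard state.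

With the amine addition set beside the enol addition, zero-point energy shifts the second reaction's barrier by +0.9 and the first reaction's by +2.1 kcal/mol; 1.2 kcal/mol lies between the two steps, and the lower one is the second reaction's.

The ketenimine has five bonds to hydrogen and dimethylamine seven; ketene has two and the enol four. Above 2,500 cm-1 the first reaction has twelve modes in the two separate molecules and twelve at the saddle point, the second six and five; in both the first count equals the number of bonds to hydrogen atoms.

In the enol addition O5-H5 breaks and C2-H5 forms. The modes above 2,500 cm-1 move the first reaction's barrier by +0.3 and the second's by -5.7 kcal/mol: the second reaction's part is the lower by 6.0 kcal/mol; all other modes together move the first's by +1.8 and the second's by +6.6 kcal/mol.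

For a moving hydrogen against a resting one, the zero-point step is the lower where a hydrogen is among the atoms whose bonds form or break, as in 72 of 100 pairs of this kind.

Beside other additions in which the hydrogens stay put, +2.1 kcal/mol is the first reaction's zero-point step; the 528 reactions from two molecules with no hydrogen among the atoms whose bonds form or break have a median of +1.4, with the first tenth at +0.3 and the last at +2.2 kcal/mol: it lies between the two tenths.

Where the hydroxyl hydrogen ends on carbon, +0.9 kcal/mol is the second reaction's zero-point step; the 118 reactions from two molecules, where a hydrogen goes from oxygen to carbon, have a median of -1.0, with the first tenth at -2.0 and the last at +0.8 kcal/mol: it lies above the last.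

Back at the opening question of ketenimine with amine against ketene with enol, in electronic energy the second reaction's barrier is the higher by 3.3 kcal/mol, in free energy (low modes after Grimme, 1 M) by 1.9 kcal/mol: the gap has shrunk by 1.4 kcal/mol.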